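How far along its path does the saddle point of this step lie, `COC(=O)[CH:1]=[N+:7]=[N-:8].COC[CH:3]=[S:5]>>COC[C@@H:3]1[N:8]=[N:7][C@@H:1](C(=O)OC)[S:5]1`, and does the step go with its class?

Let us start with the bonds that have to be made and broken. C1-S5 is a new bond, and N8-C3 is a new bond. Nothing is drawn as breaking outright: C1-N7 drops to a single bond, and S5-C3 drops to a single bond, so each of those atom pairs stays joined in the product. N7-N8 is drawn as a double bond on both sides of the arrow.

As drawn, from left to right, this step is a 1,3-dipolar cycloaddition of a diazo compound to a thiocarbonyl group.

Now take the partners one at a time. The diazo compound `COC(=O)[CH:1]=[N+:7]=[N-:8]` brings a chain of three atoms: C1, N7 and N8. N7, in the middle, carries the formal positive charge, and N8, at the end of the chain, carries the formal negative charge. C1 is double-bonded to N7 and bears one hydrogen and a methyl ester group, whose carbonyl carbon is bonded directly to C1.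

The thiocarbonyl compound `COC[CH:3]=[S:5]` brings two atoms, C3 and S5, joined by a double bond. C3 bears one hydrogen and a methoxymethyl group: a methylene carbon stands next to C3, then the ether oxygen, then a methyl group. S5 carries no substituent and is bonded to C3 alone.

Now walk round the product `COC[C@@H:3]1[N:8]=[N:7][C@@H:1](C(=O)OC)[S:5]1`. C3 is bonded to N8, N8 to N7, N7 to C1, C1 to S5, and S5 back to C3, which makes a ring of five atoms. Sulfur stands between the two ring carbons, and the two nitrogens stand side by side across from it. The formal charges of the diazo group are gone. C1 still bears its hydrogen and its ester group, C3 still bears its hydrogen and its methoxymethyl group, and each of these two carbons is drawn with a defined configuration.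

At the saddle point, the reacting atoms C1, N7, N8, C3 and S5 form a ring of five atoms.

How far a bond has come means the share that it has made of its change in Wiberg bond order between the path's two ends; energies are electronic, at B3LYP-D3(BJ)/def2-SVP, in the gas phase, counted from the complex of the two partners.

The barrier comes to 9.7 kcal/mol, the reaction energy to -18.2 kcal/mol.

The saddle point in numbers: C1-S5 2.46 Å (bond order 0.33) and N8-C3 2.15 Å (bond order 0.35).

On the mean the two forming bonds have come 35% of their way at the saddle point; the 49 steps of its class computed alike show a median of 31%, eight of ten between 27% and 37%: this step lies inside that span.

These steps split at their median reaction energy, -23.1 kcal/mol: the more downhill half has its saddle points at a median of 28%, the other half at 36%: in this class the bonds have come less far at the saddle points of the more downhill steps; this step is of the less downhill half.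

Beside two other classes computed alike, from the most downhill on, each with its median reaction energy and the median of how far the bonds have come at its saddle points: a 1,3-dipolar cycloaddition of an azide to an alkyne, 154 steps: -66.5 kcal/mol, 22%; this step's class, 49 steps: -23.1 kcal/mol, 31%; a 1,3-dipolar cycloaddition of nitrous oxide to an alkene, 76 steps: +0.9 kcal/mol, 42%.

On a next step of this step's class allow for 6 points to either side of the class's median: eight of ten or more of its steps lie within that; less far the more downhill that next step is. For steps of this kind the more reliable ωB97M-V/def2-TZVP puts the reaction energy about 8 kcal/mol lower than B3LYP-D3(BJ)/def2-SVP does, which would make it about -26 kcal/mol for this step. At ωB97M-V/def2-TZVP the median reaction energy for this step's class would be about -31 kcal/mol in place of -23.1 kcal/mol. At ωB97M-V/def2-TZVP the median reaction energy for the 1,3-dipolar cycloaddition of nitrous oxide to an alkene would be about -5 kcal/mol in place of +0.9 kcal/mol, so over half of the steps counted for it are downhill, not uphill.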